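`C[C:2](Br)=[CH2:7].C1CCC([C:4](=[O:10])[O:3][OH:9])C1`

Three bonds have to be made, C7-O9, C2-O9 and H9-O10, and two have to be broken, O9-H9 and O9-O3, on the way across `C[C:2](Br)=[CH2:7].C1CCC([C:4](=[O:10])[O:3][OH:9])C1>>C[C@@:2]1(Br)[CH2:7][O:9]1.C1CCC([C:4]([OH:10])=[O:3])C1`.

The step drawn here, read from left to right, is an epoxidation of an alkene by a peracid (the Prilezhaev reaction).

What stands on the left? One molecule is an alkene of three carbons. C2 and C7 are joined by a double bond, C7 is a methylene end, and C2 bears a bromine atom and a methyl group. The other molecule is the peracid, with a cyclopentane ring on the carbonyl carbon C4. C4 is double-bonded to O10 and single-bonded to O3, and the chain runs on from O3 to O9 and ends in H9.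

What stands on the right? One molecule is an epoxide, a three-membered ring of two carbons and one oxygen. Its ring atoms are C2, C7 and O9. C2 is drawn with a defined configuration and bears the bromine atom and the methyl group, and C7 is a methylene group. The other molecule is the carboxylic acid with the cyclopentane ring on C4.

Where do the atoms go? O9 passes from O3 to the two alkene carbons, and C7-C2 drops to a single bond. H9 passes from O9 to O10. O3-C4 rises to a double bond, and C4-O10 drops to a single bond.

All energies are electronic energies in the gas phase; only the level of the energy changes: the geometries are those of B3LYP-D3(BJ)/def2-SVP; a reaction energy is the difference between the separate, relaxed molecules of the two sides. For this step the calculation gives a reaction energy of -48.0 kcal/mol at B3LYP-D3(BJ)/def2-SVP and of -45.1 kcal/mol at B3LYP-D3(BJ)/def2-TZVP, a shift of +2.9 kcal/mol. In this class, with 503 steps counted, the median shift is +2.8 kcal/mol and eight of ten fall between +2.3 kcal/mol and +3.4 kcal/mol; this step, one of those counted, lies inside that span. As to a further step of the class, add 2.8 kcal/mol to its reaction energy at B3LYP-D3(BJ)/def2-SVP to estimate the one at B3LYP-D3(BJ)/def2-TZVP, give or take 0.6 kcal/mol (how far the span above reaches from its median); it is the shift's spread that the margin measures: how near either level comes to the true value is another matter. For this step the rule yields -48.0 kcal/mol plus 2.8 kcal/mol, that is -45.2 kcal/mol; the value computed at B3LYP-D3(BJ)/def2-TZVP is -45.1 kcal/mol, 0.1 kcal/mol away, inside the margin.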